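Bonds to make and break in `O=[N+]([O-])c1cccc([N:5]=[N+:3]=[N-:4])c1.C[C:8]#[C:6]Br>>C[c:8]1[n:4][n:3][n:5](-c2cccc([N+](=O)[O-])c2)[c:6]1Br`: N5-C6 and N4-C8 form, and nothing is drawn as breaking outright. The azide `[N-:4]=[N+:3]=[N:5]c1cccc([N+](=O)[O-])c1` brings the chain N5, N3, N4, and the alkyne `C[C:8]#[C:6]Br` brings C6 and C8. The step drawn here, read from left to right, is a 1,3-dipolar cycloaddition of an azide to an alkyne.

Start with the azide. N5 is the nitrogen bonded to the benzene ring, N3 is the central nitrogen with the formal positive charge, and N4 is the terminal nitrogen with the formal negative charge. N4 carries no substituent. On the benzene ring a nitro group stands meta to the azide, with one ring carbon between the carbon bearing the azide and the carbon bearing the nitro group. None of the nitro group's atoms has a label, and its bonds stay as they are from one side of the arrow to the other.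

Now the alkyne. C6 and C8 are the two carbons of the triple bond. C6 bears a bromine atom and C8 bears a methyl group, and those are the two substituents of the alkyne.

The pairing in the drawing joins the aryl-bearing end of the azide to the bromine-bearing carbon: N5 bonds to C6. The bare end of the azide goes to the methyl-bearing carbon: N4 bonds to C8.

The product `C[c:8]1[n:4][n:3][n:5](-c2cccc([N+](=O)[O-])c2)[c:6]1Br` has a five-membered ring of three nitrogens and two carbons. In it N5 is bonded to N3, to C6 and to the benzene ring. N3 stands between N5 and N4, and N4 is bonded to N3 and C8. C6 carries the bromine and C8 the methyl group, so the bromine stands next to the aryl-bearing nitrogen and the methyl group next to the bare one.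

Three bonds among the reacting atoms are neither made nor lost. C6-C8 is a triple bond in the alkyne and a ring bond in the product. N3-N4 and N3-N5 are double bonds in the azide as drawn and ring bonds in the product. The formal charges on N3 and N4 are gone in the product, where the nitro group alone still carries formal charges.

How far a bond has come means the share that it has made of its change in Wiberg bond order between the path's two ends; energies are electronic, at B3LYP-D3(BJ)/def2-SVP, in the gas phase, counted from the complex of the two partners. 23.6 kcal/mol is the barrier, -61.4 kcal/mol the reaction energy. The saddle point in numbers: N5-C6 2.27 Å (bond order 0.24) and N4-C8 2.15 Å (bond order 0.30). On the mean the two forming bonds have come 21% of their way at the saddle point; the 204 steps of its class computed alike show a median of 22%, eight of ten between 21% and 24%: this step lies at the lower edge of that span, within a point of its end. Up to a reaction energy of -66.6 kcal/mol, their median, these steps make up the more downhill half, with saddle points at a median of 21%; the other half at 22%: within a point of each other: in this class the two halves do not part; this step is of the less downhill half. Its class beside two others computed alike, in the order of their median reaction energies; each gives that median and the median of how far the bonds have come at the saddle points: this step's class, 204 steps: -66.6 kcal/mol, 22%; a four-electron ring opening of a 2H-oxete, 237 steps: -27.4 kcal/mol, 49%; a loss of carbon monoxide from a furan-2,3-dione to an alpha-oxoketene, 328 steps: +19.0 kcal/mol, 68%. Within 2 points of the median of this step's class: there lie eight of ten or more of its steps, and so much a next step of the class has to allow for.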